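Question: what does the step `C[C:10]1=[CH:4][CH:1]=[C:6](c2ccccc2)[CH2:2][S:8](=O)(=O)[CH2:3]1>>C[C:10](/[CH:4]=[CH:1]\[C:6](c1ccccc1)=[CH2:2])=[CH2:3].O=[S:8]=O` do to its atoms, and what margin belongs to a further step of its class?

Answer: the bonds to be broken are C2-S8 and C3-S8, and the bonds to be made are carbon-carbon double bonds: C2-C6, C1-C4 and C10-C3 each rise to a double bond, while C6-C1 and C4-C10 each drop to a single bond.

The step drawn here, read from left to right, is a cheletropic loss of sulfur dioxide from a 2,7-dihydrothiepine 1,1-dioxide to a hexa-1,3,5-triene whose middle double bond is cis along the chain.

The left side is one molecule, a seven-membered ring of six carbons and one sulfur. Starting from S8, the ring runs through C2, C6, C1, C4, C10 and C3 and closes back on S8. S8 carries two oxygens, each joined to it by a double bond, and its other two bonds go to the ring carbons C2 and C3. Both of these carbons are methylene groups. C6 bears a phenyl group, C10 bears a methyl group, and C1 and C4 bear one hydrogen each. The right side is two separate molecules, both drawn uncharged. One is sulfur dioxide, in which S8 is bonded to its two oxygens alone. The other is an open chain of six carbons, running from C2 through C6, C1, C4 and C10 to C3. C2 and C3 are now the two chain ends, and each is bonded to one carbon as its sole partner other than hydrogen.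

One set of geometries, optimised at B3LYP-D3(BJ)/def2-SVP, serves both levels; by reaction energy is meant the difference between the separate, relaxed molecules of the two sides; electronic energies in the gas phase are used throughout.

The reaction energy of this step is 22.9 kcal/mol at B3LYP-D3(BJ)/def2-SVP, 24.7 kcal/mol at B3LYP-D3(BJ)/def2-TZVP; that is a shift of +1.8 kcal/mol.

Within the class, over 137 counted steps, the shift has a median of +3.2 kcal/mol, eight of ten from +1.7 kcal/mol to +3.9 kcal/mol; among those counted, this step lies inside that span.

With a further step of this class in hand, its reaction energy at B3LYP-D3(BJ)/def2-SVP plus 3.2 kcal/mol stands for the one at B3LYP-D3(BJ)/def2-TZVP, allowing 1.5 kcal/mol (how far that span reaches from its median); it is the shift's spread that the margin measures: how near either level comes to the true value is another matter.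

For this step the rule yields 22.9 kcal/mol plus 3.2 kcal/mol, that is 26.1 kcal/mol; the value computed at B3LYP-D3(BJ)/def2-TZVP is 24.7 kcal/mol; the difference, 1.4 kcal/mol, is inside the margin.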